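The groups on the reacting atoms can be read off the drawn reaction `C=[C:4]([N:3]=[C:7](C)C)[CH:8]=O>>C=[C:4]1[N:3]([CH:8]=O)[C:7]1(C)C`. Sorted by what happens to the bonds, this step stands with steps that start from one molecule, from a public data set, recomputed at one level, in which likewise a carbon-carbon bond forms, a carbon-nitrogen bond forms, a carbon-carbon bond breaks and a carbon-nitrogen double bond becomes a single bond. The sorting looks at the changing bonds and at which of them share an atom, at nothing beyond in the molecule; the members hold up to 10 non-hydrogen atoms. The reactant is a single open-chain molecule in which C4 carries three groups: a methylene end joined by a double bond, a formyl group attached through its carbon C8, and the nitrogen N3. N3 is an imine nitrogen, bonded to C4 by a single bond and to C7 by a double bond. C7 bears two methyl groups, and C8 bears one hydrogen and a doubly bonded oxygen. Four bonds change between these labelled atoms. C4-C7 forms, a new carbon-carbon bond between the two carbons flanking N3. C8-N3 forms, joining the formyl carbon to the nitrogen. C4-C8 breaks, and C4 is left without the formyl group. C7-N3 drops to a single bond. At the saddle point the reacting atoms form a ring of four atoms. The product holds a new three-membered ring of C4, N3 and C7, in which N3 bears the formyl group. In this class one molecule passes through the saddle point; its barriers here are measured from the minimum at the reactant end of the path, at B3LYP-D3(BJ)/def2-SVP, gas phase, on that level's own geometries and harmonic frequencies. The energy that vibrations keep at absolute zero, the zero-point energy, differs between starting point and saddle point: that difference is added to the electronic barrier. This step's barrier: 84.4 kcal/mol in electronic energy, 82.3 kcal/mol with zero-point energy; the correction is -2.1 kcal/mol. In the 99 steps counted for this class the median correction is -2.4 kcal/mol, four in five from -3.3 kcal/mol to -1.5 kcal/mol; this step's correction lies inside that range. An estimate for a further step of the class: its electronic barrier with 2.4 kcal/mol taken off, give or take 0.9 kcal/mol; at least four counted steps in five bear that out. Here: 84.4 kcal/mol less 2.4 kcal/mol leaves 82.0 kcal/mol, against 82.3 kcal/mol computed: 0.3 kcal/mol apart, inside the margin.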